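`O=[C:7]=[CH:4]Br.C[C:3]1=[CH:2]C1`

Bromine and a hydrogen sit on C4 of the ketene, oxygen on its neighbour C7, and in the other molecule a methyl group sits on C3 of a three-membered ring whose double bond is C3-C2, with a hydrogen on C2: `O=[C:7]=[CH:4]Br.C[C:3]1=[CH:2]C1>>C[C@:3]12C[C@H:2]1[C@@H:4](Br)[C:7]2=O`. The step drawn here, read from left to right, is a [2+2] cycloaddition of a ketene with an alkene to a cyclobutanone. The third atom of the three-membered ring is a methylene carbon, bonded to both C3 and C2. The new bond C4-C2 forms between the bromine-bearing ketene carbon and the ring carbon that carries hydrogen. The new bond C7-C3 forms between the carbonyl carbon and the ring carbon that carries the methyl group. C4-C7 drops to a single bond, and C3-C2 drops to a single bond. C3, C2, C4 and C7 make up a four-membered ring, which shares C3-C2 with the three-membered ring. The geometries are those optimised in the gas phase, and a solvent model enters by single-point energies on them; barriers are heights above the separated molecules; one level serves throughout, B3LYP-D3(BJ)/def2-SVP, and the energies are electronic. For this step a barrier of 8.5 kcal/mol in the gas phase stands beside one of 6.6 kcal/mol in a conductor-like polarizable continuum model of toluene: the change of medium shifts the barrier by -1.9 kcal/mol. In the class as counted, 79 steps, a median shift of -1.7 kcal/mol is found, and a span of -3.1 kcal/mol to -0.9 kcal/mol for eight of ten; this step belongs to those counted and lies within that span. As for a further step of this class, take 1.7 kcal/mol off the value in the gas phase, and the result estimates that step's barrier in the conductor-like model of toluene, plus or minus 1.4 kcal/mol, the span's greatest distance from the median; the margin speaks of the shift alone and leaves open whether the continuum model is right; more than half of the median shift is margin here (1.4 kcal/mol of 1.7 kcal/mol): the direction carries to a further step, the size much less so. This step's barrier by the rule is 8.5 kcal/mol less 1.7 kcal/mol, which is 6.8 kcal/mol; in the conductor-like model of toluene the calculation finds 6.6 kcal/mol, so that 0.2 kcal/mol lies between the two, inside the margin; the barrier in the gas phase, left as it is, lies 1.9 kcal/mol from the value computed in the conductor-like model of toluene.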